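The forecaster could see the drawn structures and the bonds that change, and it could see no number of the calculation.

The reaction as drawn is `COC(OC)[C:9]#[N+:1][S-:5].C[C:2]#[C:3]C(F)(F)F>>COC(OC)[c:9]1[n:1][s:5][c:2](C)[c:3]1C(F)(F)F`. As drawn, from left to right, this step is a 1,3-dipolar cycloaddition of a nitrile sulfide to an alkyne. Partner A is `COC([C:9]#[N+:1][S-:5])OC`, which bears N1, S5 and C9, and partner B is `C[C:2]#[C:3]C(F)(F)F`, which bears C2 and C3.

What do the structures show? In partner A, C9 carries a dimethoxymethyl group and is triply bonded to N1, and N1 is bonded to S5. In partner B, C2 and C3 are triply bonded. C2 carries a methyl group, and C3 carries a trifluoromethyl group. The two new bonds are C9-C3 and S5-C2. The product is a five-membered ring holding one nitrogen and one sulfur.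

What should the step cost? The forecaster reasoned that the trifluoromethyl group would pull density out of the alkyne. It thought that the nitrile sulfide would act as the donor. The forecaster judged that a nitrile sulfide would be a reactive dipole. It expected a low barrier above the complex of the two partners.

Where should the transition state sit? The forecaster reasoned that closing the ring would release much energy. It concluded that the transition state should be early.

How long should the new bonds be at that point? The forecaster reasoned that sulfur would form longer bonds than carbon. It expected S5-C2 to be the longer of the two at the transition state. Both bonds should be stretched well past their final lengths.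

Now the calculation takes over, and the height of the path comes next. Barriers are counted from the complex of the two partners; unless something else is named they are given in electronic energy, in the gas phase, at ωB97X-D/def2-TZVP//B3LYP-D3(BJ)/def2-SVP. The saddle point has a single imaginary frequency of 287i cm-1, and the path has a single stage. The whole step comes to a -80.7 kcal/mol reaction energy in electronic energy between the minima at the two ends of the path at ωB97X-D/def2-TZVP//B3LYP-D3(BJ)/def2-SVP in the gas phase. The climb to the saddle point comes out as a 17.1 kcal/mol barrier in electronic energy above the complex of the two partners at ωB97X-D/def2-TZVP//B3LYP-D3(BJ)/def2-SVP in the gas phase. The blind forecast of 13.0 kcal/mol for the barrier in electronic energy above the complex of the two partners at ωB97X-D/def2-TZVP//B3LYP-D3(BJ)/def2-SVP in the gas phase came out 4.1 kcal/mol too low.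

How do the frontier orbitals of the partners stand? Partner A has the HOMO of partner A at -6.0 eV at B3LYP-D3(BJ)/def2-SVP and the LUMO of partner A at -0.6 eV at B3LYP-D3(BJ)/def2-SVP. Partner B has the HOMO of partner B at -8.2 eV at B3LYP-D3(BJ)/def2-SVP and the LUMO of partner B at 0.1 eV at B3LYP-D3(BJ)/def2-SVP. The gap from the HOMO of partner B to the LUMO of partner A at B3LYP-D3(BJ)/def2-SVP, 7.6 eV, is larger than the gap from the HOMO of partner A to the LUMO of partner B at B3LYP-D3(BJ)/def2-SVP, 6.1 eV.

What are the two distances at the saddle point? The optimised structure has C9-C3 at 2.37 Å at the transition state. The forecast of 2.25 Å for C9-C3 came out 0.12 Å too short, which counts as a hit. The other new bond appears as S5-C2 at 2.76 Å. The forecast of 2.45 Å for S5-C2 came out 0.31 Å too short. The closed ring has C9-C3 at 1.44 Å at the product end of the path and S5-C2 at 1.73 Å.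

Which motion carries the atoms over the saddle point? Of the stretching of the two forming bonds in the imaginary mode, C9-C3 makes up 67%. Of the stretching of the two forming bonds in the imaginary mode, S5-C2 makes up 33%.

How far have the bonds come at the saddle point? The bond orders are of Wiberg's kind, in the IAO basis and the charges are IAO charges, at B3LYP-D3(BJ)/def2-SVP. The drawn multiple bonds of the partners appear with a bond order of 2.25 for C9-N1 at the transition state and a bond order of 2.52 for C3-C2. The bond order of C9-C3 at the transition state, 0.20, and that of S5-C2, 0.22, are about the same. C9-C3 has covered 17% of the way to its product bond order at the transition state, and S5-C2 has covered 18% of the way to its product bond order. At the transition state, S5-C2 and C9-C3 are about equally far along, with a synchronicity of 0.96 at the transition state. The two forming bonds have made 17% of their change in bond order on average at the transition state. The blind forecast that the transition state would be early holds: the transition state is early.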